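In `C[C:4](/[CH:2]=[C:6](/c1ccco1)[CH:5]=[CH2:9])=[C:1]=O>>C[C:4]1=[CH:2][C:6](c2ccco2)=[CH:5][CH2:9][C:1]1=O`, the one bond to be made is C1-C9, and no bond has to be broken. The step drawn here, read from left to right, is a six-electron ring closure of a dienylketene to a cyclohexa-2,4-dienone. The reactant is a ketene: C1 carries the oxygen and is doubly bonded to C4, which bears a methyl group and is single-bonded to C2. C2 carries one hydrogen and is doubly bonded to C6. C6 bears a furyl group and is single-bonded to C5, which carries one hydrogen and is doubly bonded to C9, a terminal carbon with two hydrogens. In the product, C1-C9 closes a six-membered ring of C1, C4, C2, C6, C5 and C9, and C1 is a ketone carbon. C1-C4 drops to a single bond, as do C2-C6 and C5-C9. C4-C2 rises to a double bond, and so does C6-C5. As its zero a barrier has the minimum at the reactant end of the path; every barrier here is an electronic energy at B3LYP-D3(BJ)/def2-SVP; the structures are the gas-phase ones throughout, and a solvent model is laid on them in single-point calculations. From the gas phase to a conductor-like polarizable continuum model of acetonitrile this step's barrier goes from 6.5 kcal/mol to 6.3 kcal/mol: the change of medium shifts the barrier by -0.2 kcal/mol. In the class as counted, 67 steps, the median shift of the barrier is -0.4 kcal/mol; eight of ten lie between -0.5 kcal/mol and -0.1 kcal/mol; this step, itself counted, lies within that span. Turning to a further step of this class, the class's rule gives that step's barrier in the conductor-like model of acetonitrile as the one in the gas phase less 0.4 kcal/mol; the margin that goes with the estimate is 0.3 kcal/mol, the span's greatest distance from the median; that margin is on the change of medium alone; with 0.3 kcal/mol of margin on 0.4 kcal/mol, eight cases of ten share the sign of the shift, while its size runs from -0.5 kcal/mol to -0.1 kcal/mol. Carried out on this step, the rule gives 6.5 kcal/mol less 0.4 kcal/mol, that is 6.1 kcal/mol, and the calculation in the conductor-like model of acetonitrile has 6.3 kcal/mol; the gap, 0.2 kcal/mol, lies inside the margin; with nothing taken off the gap would be the same, 0.2 kcal/mol.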